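The forecaster thought first of a ketene meeting a small-ring alkene to close a four-membered ring. The starting materials are `CC(C)[CH:8]=[C:5]=O` and `C[C:1]1=[CH:4]C1`, and the product is the bicyclic ketone `CC(C)[C@@H:8]1[C:5](=O)[C@@H:4]2C[C@@:1]21C`. As drawn, two new bonds form, C8-C1 and C5-C4. C5 is the central carbon of the cumulated system and carries the oxygen, while C8 carries the isopropyl group. On the three-membered ring, C1 bears the methyl group and C4 bears only a hydrogen.

The forecaster reasoned that C5 would be strongly electrophilic and would bond to C4 well before C8 reached C1. It thought that the methyl group on C1 should steady any positive character growing there while the second bond waited. From this the forecaster expected a short, advanced C5-C4 contact at the saddle point, and it expected C8-C1 to remain a long contact with some overlap only. The forecaster argued that the isopropyl group on C8 would slow the second closure, and that it would leave the order of events alone.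

For the barrier, the forecaster assumed that a ketene with a plain alkene would face a taller climb. It reasoned that the reactive double bond of the three-membered ring and the methyl group should bring the figure down noticeably. The forecaster also expected the bicyclic ketone to lie well below the starting materials. With one bond partly made and the other only starting, the forecaster concluded that the transition state would come early on the overall path.

Now to the computed result, with names settled at the outset: partner A is `CC(C)[CH:8]=[C:5]=O`, which bears C5 and C8, and partner B is `C[C:1]1=[CH:4]C1`, which bears C1 and C4. The geometry of the saddle point comes before any energy. In the optimised structure one finds C5-C4 at 1.81 Å at the transition state. The forecast of 1.85 Å for C5-C4 was 0.04 Å too long, which counts as a hit. The other contact in the same structure is C8-C1 at 2.87 Å. On that distance, the forecast of 2.65 Å for C8-C1 was 0.22 Å too short. For scale, the finished ring has C8-C1 at 1.55 Å at the product end of the path and C5-C4 at 1.50 Å.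

How far has each bond come by that point? A word on terms is needed here: by bond order is meant the Wiberg bond order in the IAO basis, by charge the IAO charge, at B3LYP-D3(BJ)/def2-SVP. By that measure, C5-C4 has made 51% of its change in bond order at the transition state, and C8-C1 has made 13% of its change in bond order. The two old double bonds can be followed in the same way, and the saddle point shows a C8-C5 bond order of 1.52 and a C4-C1 bond order of 1.36. Electrons also move between the two molecules, and partner B has given up 0.26 e of charge at the transition state. Counting both new bonds, on average the two forming bonds stand at 32% of their change in bond order at the transition state. As to where the saddle point lies along the path, the blind forecast that the transition state would be early holds: the saddle point is early.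

What remains is the height of the climb and what it is made of. The convention for the energies is this: barriers are counted from the separated molecules; unless something else is named they are given in electronic energy, in the gas phase, at ωB97M-V/def2-TZVP//B3LYP-D3(BJ)/def2-SVP. Splitting the climb into the cost of bending each molecule and the return from their contact, the 22.6 kcal/mol of electronic energy to distort partner A, the 8.3 kcal/mol of electronic energy to distort partner B and the electronic interaction energy of -20.0 kcal/mol between them add up to the barrier of 10.9 kcal/mol in electronic energy above the separated molecules at B3LYP-D3(BJ)/def2-SVP in the gas phase. Between the two bending costs, the electronic distortion energy of partner A at B3LYP-D3(BJ)/def2-SVP in the gas phase, 22.6 kcal/mol, is larger than that of partner B, 8.3 kcal/mol. The overall change from starting materials to the bicyclic ketone is a reaction energy in electronic energy between the separate, relaxed molecules of the two sides at ωB97M-V/def2-TZVP//B3LYP-D3(BJ)/def2-SVP in the gas phase that comes to -53.8 kcal/mol. With the energies refined on the same geometries, the calculation arrives at a barrier in electronic energy above the separated molecules at ωB97M-V/def2-TZVP//B3LYP-D3(BJ)/def2-SVP in the gas phase that comes to 16.2 kcal/mol. Set against that value, the blind forecast of 14.0 kcal/mol for the barrier in electronic energy above the separated molecules at ωB97M-V/def2-TZVP//B3LYP-D3(BJ)/def2-SVP in the gas phase was 2.2 kcal/mol too low.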